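A methyl group and a trifluoromethyl group flank the bond joining the two rings in `[H]/N=C(\N)N/N=C/c1c[cH:4][c:1](-[c:6]2[cH:3]ccc[c:5]2C(F)(F)F)[n:8]1[CH3:7]`, our case A, and the same pair flanks it in `O=C1C(c2cc(Cl)cc(Cl)c2)=C(O)O/C1=C\c1c[cH:12][c:9](-[c:11]2[c:16](C(F)(F)[F:14])ccc[cH:17]2)[c:13]([CH3:18])c1`, our case B. In each molecule the trifluoromethyl group sits on a six-membered carbon ring, with a hydrogen on the other side of the bond, and the partner ring holds the methyl group on one flank and a hydrogen on the other. The partner ring is where they part: in case A it is five-membered, with the methyl group on ring nitrogen N8, and in case B it is six-membered and all carbon, with the methyl group on C13. These molecules differ in more than the groups next to the axis. Case A carries a nitrogen-rich chain on the ring carbon bonded to N8, while case B carries, on the carbon opposite C9, a link to a five-membered ring holding one ring oxygen, a carbonyl, a hydroxyl and a dichlorophenyl group. The step, each time, is the passage of two joined aromatic rings through a common plane. On that path every flanking group has to slide past a group on the other ring. OrbMol v2 (a neural network potential) yielded both energies and geometries.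

Take case A first, where the C1-C6 bond is the axis. Start and end are drawn alike, with every bond kept, and the whole event is one ring swinging against the other. Next to the axis of case A, C4 bears a hydrogen, N8 bears a methyl group, C3 bears a hydrogen and C5 bears a trifluoromethyl group. At the transition state N8 of case A faces C3 and C4 faces C5. The twist of one ring against the other of case A moves from about 80° through 5° at the saddle to about 90°. On the edge where N8 of case A faces C3, the closest contact at the saddle point is H7···H3 at 1.93 Å. Numbers mean gas-phase electronic energy, measured from the first minimum. Getting through that pass takes a climb of 13.9 kcal/mol to the saddle point for case A. A single starting conformer stands behind each barrier. The end minus the start of case A is 0.2 kcal/mol, too little to call one the lower.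

Case B turns about C9-C11, with the same four-flank layout on a six-membered partner. Here too the far ends of the molecule keep their bonds throughout. Of the four atoms beside the axis of case B, C13 bears a methyl group, C12 bears a hydrogen, C16 bears a trifluoromethyl group and C17 bears a hydrogen. At the transition state C13 of case B faces C17 and C12 faces C16. The angle between the two ring planes of case B reads 1° in the transition state, against about 80° in the first minimum and about 85° in the second minimum. The torsion C13-C9-C11-C16 of case B measures 178° in the transition state. On the edge where C13 of case B faces C17, the closest contact at the transition state is H18···H17 at 1.86 Å. Where C12 of case B passes C16, the nearest approach is H12···F14 at 2.02 Å. In the first minimum C9-C11 of case B is 1.49 Å, at the saddle point 1.52 Å, in the second minimum 1.49 Å. The angle C12-C9-C11 of case B stays at 120° throughout. The turn costs a barrier of 21.6 kcal/mol for case B. Each molecule has one located transition state here, and others may exist. The end of case B lies at 0.0 kcal/mol against the start, which counts as level. The potential was fitted to ωB97M-V/def2-TZVPD. Put the two pictures side by side, five-membered partner against six-membered partner. From case A to case B the barrier goes up by 7.7 kcal/mol.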